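`C/[N:7]=[N+:8](\C)[N-:9]c1cccc(Cl)c1.FC(F)(F)[C:3]#[CH:2]`

We have two bonds to make on this board, N7-C3 and N9-C2, and nothing in the drawing breaks outright. Here is the reaction as drawn: `C/[N:7]=[N+:8](\C)[N-:9]c1cccc(Cl)c1.FC(F)(F)[C:3]#[CH:2]>>C[N:7]1[N:8](C)[N:9](c2cccc(Cl)c2)[CH:2]=[C:3]1C(F)(F)F`.

Let us read the left-hand side slowly. On the nitrogen side, a chain of three nitrogens runs N7, N8, N9. N7 carries a methyl group and is doubly bonded to N8. N8 carries the second methyl group and a formal positive charge. N9 carries a formal negative charge and the chlorophenyl ring. On the alkyne side, C3 carries the trifluoromethyl group, C2 carries a hydrogen, and a triple bond joins the two.

Now the right-hand side. Both ends of the nitrogen chain have found a carbon: N7 is bonded to C3 and N9 is bonded to C2. The drawn product holds a five-membered ring of three nitrogens and two carbons. N7-N8 drops to a single bond. C3-C2 drops to a double bond. The formal charges on N8 and N9 are gone from the drawing.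

As drawn, from left to right, this step is a 1,3-dipolar cycloaddition of an azimine to an alkyne.

Three things are open for us. Where along the path does the transition state lie? How high does it stand? And do N7-C3 and N9-C2 change together or one after the other?

We fix our terms now, while the board is still clean of numbers. Energies are given in electronic energy at B3LYP-D3(BJ)/def2-SVP in the gas phase, unless something else is named, and a barrier is counted from the complex of the two partners. For the bonds, the bond orders are of Wiberg's kind, in the IAO basis and the charges are IAO charges.

We walk the path from the reactant end, with our eyes on two pairs of atoms, N7 with C3 and N9 with C2, and on the energy beside them. In the calculation, 2% into the stretch of the path in which the bonds change, the electronic energy at B3LYP-D3(BJ)/def2-SVP in the gas phase stands at 7.1 kcal/mol above the complex of the two partners; N7-C3 is 2.58 Å long (bond order 0.06), N9-C2 is 2.60 Å long (0.06).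

Where on this stretch is the top of the climb? The transition state lies at 44% of the stretch of the path in which the bonds change. Judged by how far the bond changes have come, the transition state is early.

How high is that saddle point? The calculation gives a 15.9 kcal/mol barrier in electronic energy above the complex of the two partners at B3LYP-D3(BJ)/def2-SVP in the gas phase. Right beside it we write a 17.0 kcal/mol barrier in electronic energy above the complex of the two partners at ωB97M-V/def2-TZVP//B3LYP-D3(BJ)/def2-SVP in the gas phase.

What do our two pairs of atoms look like at the top? Let us put the distances and bond orders on the board. Here, 44% into the stretch of the path in which the bonds change, the electronic energy at B3LYP-D3(BJ)/def2-SVP in the gas phase stands at 15.9 kcal/mol above the complex of the two partners; N7-C3 is 2.10 Å long (bond order 0.36), N9-C2 is 2.15 Å long (0.33).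

Now the question of order, and for that we compare the two new bonds along the whole stretch. Along the path N7-C3 and N9-C2 change together. Marked on our line, N7-C3 reaches half of its change at 57% of the stretch of the path in which the bonds change, and N9-C2 reaches half of its change at 57% of that stretch.

We go on over the saddle point and take the two pairs of atoms once more, with the energy beside them. Next, 100% into the stretch of the path in which the bonds change, the electronic energy at B3LYP-D3(BJ)/def2-SVP in the gas phase stands at 32.5 kcal/mol below the complex of the two partners; N7-C3 is 1.46 Å long (bond order 1.05), N9-C2 is 1.49 Å long (0.98).

At 100% of that stretch the path is not yet at its end: the energy there lies 14.9 kcal/mol above the minimum at the product end of the path. For the step we write a -47.4 kcal/mol reaction energy in electronic energy between the minima at the two ends of the path at B3LYP-D3(BJ)/def2-SVP in the gas phase.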